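`C[Si](C)(C)[C-:1]([CH:2]=[CH2:9])[N+:8](C)=[CH2:7]>>C[Si](C)(C)[C:1]1=[CH:2][CH2:9][CH2:7][N:8]1C`

`CC(C)C[C-:1]([CH:2]=[CH2:9])[N+:8](C)=[CH2:7]>>CC(C)C[C:1]1=[CH:2][CH2:9][CH2:7][N:8]1C`

As drawn, from left to right, either reaction is a 1,5-electrocyclisation of a C-vinyl azomethine ylide.

The two reactants differ at a single position: C1 bears a trimethylsilyl group in the trimethylsilyl member and an isobutyl group in the isobutyl member. Silicon is therefore the atom bonded to C1 in the one, and a methylene carbon in the other. All remaining atoms are drawn alike. Each reactant is an open-chain ylide: C1 carries the formal negative charge and N8 the formal positive charge. N8 is double-bonded to the methylene carbon C7 and also bears a methyl group, while C1 holds a vinyl group made up of C2 and C9. In both members one new bond, C7-C9, forms between the two chain ends, and no bond breaks outright. C1-C2 rises to a double bond, N8-C7 drops to a single bond, and C2-C9 drops to a single bond. The varied group stands on C1, which is an end of C1-C2 and lies one atom from each end of C7-C9, joined to C9 through C2 and to C7 through N8. Each product is a neutral five-membered ring containing one nitrogen. Its ring runs through N8, C1, C2, C9 and C7, with the double bond between C1 and C2, the methyl group on N8 and the varied group on C1.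

The geometries come from the gas phase for both media; which barrier is the lower is said only for gaps over 1.0 kcal/mol; all barriers here are electronic energies from one level, B3LYP-D3(BJ)/def2-SVP; both members' barriers are counted from the reactant at its lowest located minimum. The trimethylsilyl member's barrier stands at 9.2 kcal/mol and the isobutyl member's at 11.7 kcal/mol in the gas phase: the two lie 2.5 kcal/mol apart, and the trimethylsilyl member has the lower barrier. In a conductor-like polarizable continuum model of toluene, the trimethylsilyl member has a barrier of 9.6 kcal/mol and the isobutyl member one of 11.8 kcal/mol; between the two lies a gap of 2.2 kcal/mol, the trimethylsilyl member being the lower. With the change of medium the trimethylsilyl member's barrier moves by +0.4 kcal/mol and the isobutyl member's by +0.1 kcal/mol; the gap between the two, counted as the isobutyl member's barrier less the trimethylsilyl member's, changes from +2.5 kcal/mol to +2.2 kcal/mol, by 0.3 kcal/mol. Over 123 counted pairs, made of 79 reactions of this class, barriers move by 0.1 kcal/mol in the median, gaps by 0.1 kcal/mol, each taken without its sign; in eight of ten pairs the gap moves by 0.5 kcal/mol at most; 61 of the pairs have a gap that is called in the gas phase: in the conductor-like model of toluene the order is kept in 52 of these, turned round in none and too close to call in 9; the count takes in this pair too. For a further pair of this class, the gap in the gas phase carries over to the conductor-like model of toluene as it is, within 0.5 kcal/mol in eight cases of ten; a single barrier moves no further here than a gap: 0.1 kcal/mol in the median against 0.1 kcal/mol; the 0.5 kcal/mol comes from the spread of the gaps' moves and says nothing of the error of the continuum model. Worked on this pair: a move of 0.3 kcal/mol, within the allowance of 0.5 kcal/mol; the order of the two holds, with the trimethylsilyl member the lower in the gas phase as in the conductor-like model of toluene.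

How often such an estimate holds was counted on some computed cases of the class; for further cases it may hold less often.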